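Question: how high is the barrier for the addition of `CC#[N+][O-]` to `C=C(Cl)C(=O)OC`, and in which senses can that one barrier be quoted?

Read the structures as drawn. In `C[C:1]#[N+:5][O-:9]`, C1 carries a methyl group and is tied to N5, which bears the formal positive charge; O9 bears the negative one. In `COC(=O)[C:2](Cl)=[CH2:3]`, C2 carries a chlorine and the methyl ester group, while C3 is a plain methylene end. C1-C2 forms and O9-C3 forms, which gives `COC(=O)[C@:2]1(Cl)[C:1](C)=[N:5][O:9][CH2:3]1`. At the transition state the reacting atoms make a ring of five atoms, and the ester carbonyl group is s-cis to the reacting C2-C3 double bond.

The forecaster reasoned that the ester group and the chlorine would make the alkene ready to accept electrons from the dipole. It mistook C1 for the nucleophilic end of the dipole, which in a nitrile oxide is the oxygen, and thought that C1 would rather go to the methylene carbon, so on that premise this orientation should cost something extra. The fully substituted carbon made at C2 was expected to add to the cost. For the reaction energy, the forecaster argued that trading two pi bonds for two sigma bonds should release much energy, and it expected the lost conjugation of the ester to trim that release.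

Now the convention: what follows is electronic energy at ωB97M-V/def2-TZVP on geometries from B3LYP-D3(BJ)/def2-SVP in the gas phase wherever nothing else is named, with each barrier counted from the separated molecules. For the saddle point the calculation gives a barrier of 11.8 kcal/mol in electronic energy above the separated molecules at ωB97M-V/def2-TZVP//B3LYP-D3(BJ)/def2-SVP in the gas phase. On the height, the blind forecast of 14.0 kcal/mol for the barrier in electronic energy above the separated molecules at ωB97M-V/def2-TZVP//B3LYP-D3(BJ)/def2-SVP in the gas phase lies 2.2 kcal/mol over the calculated value. Across the whole step it finds a -45.4 kcal/mol reaction energy in electronic energy between the separate, relaxed molecules of the two sides at ωB97M-V/def2-TZVP//B3LYP-D3(BJ)/def2-SVP in the gas phase. The blind forecast of -43.0 kcal/mol for the reaction energy in electronic energy between the separate, relaxed molecules of the two sides at ωB97M-V/def2-TZVP//B3LYP-D3(BJ)/def2-SVP in the gas phase lies 2.4 kcal/mol over the calculated value.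

Next, the kinds of energy. Zero-point energy is the vibrational energy that a molecule keeps even in its lowest vibrational state. With it included, the same saddle point shows a barrier of 12.7 kcal/mol in electronic energy with zero-point energy above the separated molecules at ωB97M-V/def2-TZVP//B3LYP-D3(BJ)/def2-SVP in the gas phase. The thermal terms then lead to a barrier of 12.1 kcal/mol in enthalpy above the separated molecules at ωB97M-V/def2-TZVP//B3LYP-D3(BJ)/def2-SVP in the gas phase. The next kind is a barrier of 24.9 kcal/mol in free energy (harmonic, 1 atm) above the separated molecules at ωB97M-V/def2-TZVP//B3LYP-D3(BJ)/def2-SVP in the gas phase. Treating the low modes differently yields a barrier of 25.2 kcal/mol in free energy (low modes after Grimme, 1 atm) above the separated molecules at ωB97M-V/def2-TZVP//B3LYP-D3(BJ)/def2-SVP in the gas phase. Changing the standard state leaves a barrier of 23.0 kcal/mol in free energy (harmonic, 1 M) above the separated molecules at ωB97M-V/def2-TZVP//B3LYP-D3(BJ)/def2-SVP in the gas phase.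

Then the level of theory: with the saddle point and the minima on both sides kept as optimised at B3LYP-D3(BJ)/def2-SVP, the barrier in electronic energy above the separated molecules in the gas phase comes to 7.5 kcal/mol at B3LYP-D3(BJ)/def2-SVP, 14.9 kcal/mol at B3LYP/6-31G(d), 7.5 kcal/mol at PBE0-D3(BJ)/def2-SVP, 11.6 kcal/mol at ωB97X-D/def2-SVP and 11.8 kcal/mol at ωB97M-V/def2-TZVP. Against the geometry's own level, set against B3LYP-D3(BJ)/def2-SVP, B3LYP/6-31G(d)//B3LYP-D3(BJ)/def2-SVP raises the barrier, counted from the separated molecules, by 7.4 kcal/mol, both in electronic energy in the gas phase. Likewise, set against B3LYP-D3(BJ)/def2-SVP, ωB97X-D/def2-SVP//B3LYP-D3(BJ)/def2-SVP raises the barrier, counted from the separated molecules, by 4.1 kcal/mol, both in electronic energy in the gas phase.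

Finally the medium. Going from the gas phase to the SMD (solvation model based on density) continuum model of toluene at B3LYP-D3(BJ)/def2-SVP, in electronic energy, raises the barrier, counted from the separated molecules, by 1.6 kcal/mol. Going from the gas phase to the SMD (solvation model based on density) continuum model of acetonitrile at B3LYP-D3(BJ)/def2-SVP, in electronic energy, raises the barrier, counted from the separated molecules, by 1.7 kcal/mol.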